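`COC(=O)[CH:6]=[N+:7]=[N-:5].C[CH:3]=[S:2]`

The ring to watch has five atoms, C6, N7, N5, C3 and S2, and the drawn step builds it: `COC(=O)[CH:6]=[N+:7]=[N-:5].C[CH:3]=[S:2]>>COC(=O)[C@@H:6]1[N:7]=[N:5][C@H:3](C)[S:2]1`. The step drawn here, read from left to right, is a 1,3-dipolar cycloaddition of a diazo compound to a thiocarbonyl group. Partner A is `COC(=O)[CH:6]=[N+:7]=[N-:5]`, which bears N5, C6 and N7, and partner B is `C[CH:3]=[S:2]`, which bears S2 and C3.

What has to happen can be read off the drawing. Two bonds form, C6-S2 and N5-C3. C6-N7 drops to a single bond, and S2-C3 drops to a single bond. The formal charges on N7 and N5 are gone in the product. The ester group sits on C6, and a methyl group sits on C3, so both new bonds end at a substituted carbon. That leaves four things to establish. Do the new bonds grow in the same stretch of the path, or does one close while the other stays open? How far has each come at the saddle point? Which partner gives up electrons? How high is the climb?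

Start with the geometry. The saddle point has a single imaginary frequency of 372i cm-1. Does that mode share the stretching evenly between the new bonds? In the calculation, C6-S2 makes up 37% of the stretching of the two forming bonds in the imaginary mode, and N5-C3 makes up 63% of the stretching of the two forming bonds in the imaginary mode. The optimised structure has C6-S2 at 2.44 Å and N5-C3 at 2.16 Å at the transition state. A distance needs its end point, and the closed ring has C6-S2 at 1.84 Å at the product end of the path and N5-C3 at 1.47 Å.

Distances alone leave the progress of each bond open. Bond orders speak to it, and charges are IAO charges and bond orders are Wiberg bond orders in the IAO basis, at B3LYP-D3(BJ)/def2-SVP. The saddle point carries a C6-S2 bond order of 0.34 at the transition state and an N5-C3 bond order of 0.36. How far has each bond come? C6-S2 has covered 34% of the way to its product bond order, and N5-C3 has covered 35% of the way to its product bond order. Has either bond pulled away from the other? At the transition state, N5-C3 and C6-S2 are about equally far along, with a synchronicity of 0.99 at the transition state. Over the whole path, along the path N5-C3 and C6-S2 change together, and the path has a single stage.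

And the bonds that give up order? The same structure retains a C6-N7 bond order of 1.29 at the transition state, an S2-C3 bond order of 1.53 and an N7-N5 bond order of 2.28. Where, then, does this point lie between reactant and product? The saddle point is early, and on average the two forming bonds stand at 35% of their change in bond order at the transition state.

Which partner gives electrons? At this point, partner A has given up 0.11 e of charge at the transition state, and partner B has taken up 0.11 e of charge at the transition state. C6 starts with a charge of -0.28 e on C6 at the reactant end of the path, and the saddle point puts a charge of -0.17 e on C6 at the transition state there.

Now the energies, and their terms: the level is B3LYP-D3(BJ)/def2-TZVP//B3LYP-D3(BJ)/def2-SVP in the gas phase and the energies are given in electronic energy, unless something else is named; a barrier is counted from the separated molecules. Among the frontier orbitals, the gap from the HOMO of partner B to the LUMO of partner A at B3LYP-D3(BJ)/def2-SVP, 4.0 eV, is smaller than the gap from the HOMO of partner A to the LUMO of partner B at B3LYP-D3(BJ)/def2-SVP, 4.7 eV. How high is the climb? The calculation gives a barrier of 6.8 kcal/mol in electronic energy above the separated molecules at B3LYP-D3(BJ)/def2-TZVP//B3LYP-D3(BJ)/def2-SVP in the gas phase. Where does the step end? It ends with a reaction energy of -21.8 kcal/mol in electronic energy between the separate, relaxed molecules of the two sides at B3LYP-D3(BJ)/def2-TZVP//B3LYP-D3(BJ)/def2-SVP in the gas phase. B3LYP-D3(BJ)/def2-TZVP puts this step's reaction energy too high: on the same geometries ωB97M-V/def2-TZVP gives -30.1 kcal/mol.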